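Look at the reacting atoms in `C[C:4](CC1CCCC1)=[O+:1][BH3-:5]>>C[C@@H:4](CC1CCCC1)[O:1][BH2:5]`: a methyl group and a cyclopentylmethyl group sit on the carbonyl carbon C4, and its oxygen O1 carries B5, a boron with three hydrogens, H5 among them. The step drawn here, read from left to right, is a hydride shift from boron to carbon in the Lewis adduct of a borane and a carbonyl compound. What is each molecule? On the left you have a ketone bound through its oxygen to boron, with a double bond between C4 and O1, a positive formal charge on O1 and a negative one on B5. The side chain on C4 runs through one methylene carbon to a five-membered carbon ring. On the right you have an alkoxyborane with no formal charges, and B5 bears two hydrogens. Which bonds change? H5 passes from B5 to C4: the B5-H5 bond breaks, the new H5-C4 bond forms, and C4-O1 drops to a single bond. And what does C4 carry in the product? You count four different groups on it, namely H5, O1, the methyl group and the cyclopentylmethyl group, and the drawing gives this centre one definite configuration. Barriers are told in electronic energy, at B3LYP-D3(BJ)/def2-SVP; the zero of every barrier is the reactant at its lowest located minimum; the structures are the gas-phase ones throughout, and a solvent model is laid on them in single-point calculations. This step's barrier stands at 17.5 kcal/mol in the gas phase and at 19.7 kcal/mol in a conductor-like polarizable continuum model of acetonitrile; the shift with the change of medium is +2.2 kcal/mol. Taking the 257 counted steps of the class together, eight of ten shifts lie from +2.0 kcal/mol to +3.4 kcal/mol, around a median of +2.8 kcal/mol; this step, itself counted, lies within that span. Should a further step of the class come up, to get the barrier in the conductor-like model of acetonitrile, add 2.8 kcal/mol to the one in the gas phase, the margin being 0.8 kcal/mol (so far does the span reach from its median); the margin is on the shift alone, not on how true the continuum model is. On the present step 17.5 kcal/mol plus 2.8 kcal/mol comes out at 20.3 kcal/mol, and the calculation in the conductor-like model of acetonitrile has 19.7 kcal/mol, a distance of 0.6 kcal/mol, inside the margin; had nothing been added, 2.2 kcal/mol would lie between the two.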